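`CC(=O)[C:4]#[N+:8][O-:9].CN(C)C(=O)[C:6]#[CH:3]`

C4-C6 and O9-C3 are the two bonds to make in `CC(=O)[C:4]#[N+:8][O-:9].CN(C)C(=O)[C:6]#[CH:3]>>CC(=O)[c:4]1[n:8][o:9][cH:3][c:6]1C(=O)N(C)C`. The step drawn here, read from left to right, is a 1,3-dipolar cycloaddition of a nitrile oxide to an alkyne. No bond has to break outright. C4-N8, C6-C3 and N8-O9 all stay as connections between the same atoms.

The nitrile oxide `CC(=O)[C:4]#[N+:8][O-:9]` brings a chain of three reacting atoms: C4, N8 and O9. C4 is triple-bonded to N8, N8 carries the formal positive charge, and O9, singly bonded to N8, carries the formal negative charge. Outside the chain, C4 bears an acetyl group, its carbonyl carbon bonded straight to C4.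

The alkyne `[CH:3]#[C:6]C(=O)N(C)C` brings two reacting atoms, C6 and C3, joined by a triple bond. C3 is the terminal carbon and bears one hydrogen. C6 bears the dimethylamide group through that group's carbonyl carbon, and the amide nitrogen holds two methyl groups. The acetyl and dimethylamide groups have no bond on the list of changes.

The labels fix the pairing. C4 joins C6, which puts the two substituted carbons next to each other, and O9 joins C3, the carbon with the hydrogen. At the saddle point the reacting atoms C4, N8, O9, C3 and C6 form a ring of five atoms.

What is new in the product `CC(=O)[c:4]1[n:8][o:9][cH:3][c:6]1C(=O)N(C)C` is the ring closed by C4-C6 and O9-C3, with N8 and O9 now free of formal charge. In it, C4 bears the acetyl group, C6 the dimethylamide group and C3 its hydrogen.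

B3LYP-D3(BJ)/def2-SVP, gas phase, for energies, geometries and harmonic frequencies alike; in this class two molecules meet at the saddle point, and both barriers count from the separated molecules. Zero-point energy is what a molecule's vibrations keep at absolute zero; a barrier takes in its change from starting point to saddle point. 5.3 kcal/mol in electronic energy, 5.9 kcal/mol with zero-point energy: a correction of +0.6 kcal/mol. 118 reactions of the class are counted: their median correction is +0.6 kcal/mol, and four of five run from +0.3 kcal/mol to +1.0 kcal/mol. A margin of 0.4 kcal/mol around the electronic barrier plus 0.6 kcal/mol took in at least four in five of these reactions: keep it for a further reaction. 5.3 kcal/mol plus 0.6 kcal/mol makes 5.9 kcal/mol; computed: 5.9 kcal/mol; the gap, 0.0 kcal/mol, lies inside the margin.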